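Which groups sit on the reacting atoms? The reaction as drawn is `Fc1ccc([C@H:4]2[CH:9]=[CH:6][CH:3]=[CH:5]2)cc1>>Fc1ccc([C:4]2=[CH:9][CH:6]=[CH:3][CH2:5]2)cc1`. In the reactant, C4 is a ring carbon that bears H4 and a para-fluorophenyl group, and its two ring neighbours are C9 and C5. C9, C6, C3 and C5 each bear one hydrogen and no other group.

The step drawn here, read from left to right, is a [1,5]-sigmatropic hydrogen shift.

What is the reactant? It is a cyclopentadiene, a five-membered carbon ring built from C4, C9, C6, C3 and C5. Its two double bonds are C9-C6 and C3-C5, and the single bond C6-C3 joins them. C4 is the one ring atom that stands in neither double bond. The fluorine sits on the benzene ring, para to the bond that joins this ring to C4.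

Which bonds form and which break? H4 is bonded to C4 in the reactant and to C5 in the product: H4-C4 breaks and H4-C5 forms. These are the one bond lost and the one bond made.

What happens to the bonds of the five-membered ring? All five ring atoms stay joined in the same sequence, and four ring bonds change their order. C4-C9 rises to a double bond, and C6-C3 rises to a double bond. C9-C6 drops to a single bond, and C3-C5 drops to a single bond.

What is new in the product, `Fc1ccc([C:4]2=[CH:9][CH:6]=[CH:3][CH2:5]2)cc1`? Its ring double bonds are now C4-C9 and C6-C3. C4 bears the para-fluorophenyl group and no hydrogen, and C5 is a methylene carbon that bears the former H4 and its own hydrogen.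

Both barriers are electronic energies in the gas phase, counted from the reactant at its lowest located minimum, on geometries from B3LYP-D3(BJ)/def2-SVP.

The barrier of this step: 22.7 kcal/mol at M06-2X/def2-TZVP; 24.4 kcal/mol at ωB97M-V/def2-TZVP; the move, +1.7 kcal/mol.

Eight of ten of the 502 steps of its class computed alike show a move between -0.4 kcal/mol and +1.0 kcal/mol, with a median of +0.2 kcal/mol: this step lies over the upper end of that span.

Between M06-2X/def2-TZVP and ωB97M-V/def2-TZVP the class's median move is small, +0.2 kcal/mol: on a next step of this class computed alike it is the allowance that counts: 0.8 kcal/mol around the barrier at M06-2X/def2-TZVP with the median added, as in eight of ten or more of these steps.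

For this step the sum is 22.9 kcal/mol and the barrier at ωB97M-V/def2-TZVP 24.4 kcal/mol: 1.5 kcal/mol apart, outside the allowance.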